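`CC(=O)OC[C:5](=[CH2:2])[CH2:9][N+:6](C)(C)[O-:4]>>CC(=O)OC[C:5]([CH2:2][O:4][N:6](C)C)=[CH2:9]`

`CCC(=O)[C:5](=[CH2:2])[CH2:9][N+:6](C)(C)[O-:4]>>CCC(=O)[C:5]([CH2:2][O:4][N:6](C)C)=[CH2:9]`

Each of the two reactions drawn here, read from left to right, is a [2,3]-Meisenheimer rearrangement of an allylic amine oxide.

Both the acetoxymethyl member and the propanoyl member carry the same reacting unit: a nitrogen, N6, with two methyl groups, a formally negative oxygen, O4, and an allyl chain. N6 bears the formal positive charge. The chain runs from N6 through the methylene carbon C9 to C5, and C5 is double-bonded to the end methylene C2. The same change takes place in both reactions. A new bond C2-O4 forms and C9-N6 breaks, while C5-C9 rises to a double bond and C2-C5 drops to a single bond. O4 stays bonded to N6, and the two methyl groups stay on N6.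

The one group that changes sits on C5, the middle carbon of the allyl chain. C5 itself neither gains nor loses a bonded atom; it stands next to C2 and C9, the two carbons that do. In the acetoxymethyl member, C5 carries a methylene that bears an acetate ester through its oxygen. In the propanoyl member, C5 carries a ketone carbonyl carbon directly, with an ethyl group on its other side.

The products are neutral: the allyl chain now hangs from O4 through C2, and C9 is the new end methylene.

Electronic energy and the gas phase apply to every barrier here; one set of geometries, from B3LYP-D3(BJ)/def2-SVP, serves both levels; a gap is called only where it is larger than 1.0 kcal/mol; a barrier means, for both members, the height above the reactant at its lowest located minimum.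

The acetoxymethyl member's barrier stands at 26.8 kcal/mol and the propanoyl member's at 17.8 kcal/mol at M06-2X/def2-TZVP: the two lie 9.0 kcal/mol apart, and the propanoyl member has the lower barrier.

At ωB97M-V/def2-TZVP one finds a barrier of 24.7 kcal/mol for the acetoxymethyl member and of 17.3 kcal/mol for the propanoyl member: the propanoyl member has the lower barrier, by 7.4 kcal/mol.

Set against M06-2X/def2-TZVP, ωB97M-V/def2-TZVP moves the acetoxymethyl member's barrier by -2.1 kcal/mol and the propanoyl member's by -0.5 kcal/mol; the gap, the propanoyl member's barrier less the acetoxymethyl member's, goes from -9.0 kcal/mol to -7.4 kcal/mol: a move of 1.6 kcal/mol.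

Over 196 counted pairs, made of 103 reactions of this class, the same change of level moves a barrier by 1.2 kcal/mol in the median and a pair's gap by 0.3 kcal/mol, sizes without sign; eight of ten gaps move by 1.2 kcal/mol or less; the order that is called at M06-2X/def2-TZVP, in 130 pairs, stands at ωB97M-V/def2-TZVP in 126, is turned round in none and is too close to call in 4; this pair is among those counted.

For a further pair of this class, the gap at M06-2X/def2-TZVP stands for the gap at ωB97M-V/def2-TZVP, give or take 1.2 kcal/mol in eight cases of ten; a barrier by itself moves by 1.2 kcal/mol in the median, at least twice as far as a gap (0.3 kcal/mol); these numbers leave aside how near either level comes to the truth.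

This pair's own move of the gap, 1.6 kcal/mol, lies beyond the 1.2 kcal/mol that covers eight cases of ten; and the order stands: the lower barrier is the propanoyl member's at M06-2X/def2-TZVP and at ωB97M-V/def2-TZVP.

How often such an estimate holds was counted on some computed cases of the class; for further cases it may hold less often.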